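What sits on the reacting atoms? The step is drawn as `COC(=O)C[N+:4](=[CH2:6])[O-:9].C/[CH:5]=[CH:8]\CC#N>>COC(=O)C[N:4]1[CH2:6][C@H:5](C)[C@H:8](CC#N)[O:9]1`. N4 carries a methylene group joined to the methyl ester, C6 is a bare methylene end, and O9 bears the formal negative charge beside the formal positive charge on N4. On the other partner, C5 bears a methyl group and C8 bears a cyanomethyl group, and the two stand cis on the double bond.

As drawn, from left to right, this step is a 1,3-dipolar cycloaddition of a nitrone to an alkene.

Which bonds change? C6-C5 forms and O9-C8 forms. C6-N4 drops to a single bond, and C5-C8 drops to a single bond. The product ring holds five atoms: N4, C6, C5, C8 and O9.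

How high should the climb be, and how far down should the step end? The forecaster reasoned that the exposed methylene end at C6 should make the dipole reactive. It reasoned that the alkene would behave much like one with two plain alkyl groups. The cis pair of substituents was expected to raise the barrier above that of a monosubstituted partner. The forecaster judged that trading the pi bonds for two new single bonds should give a clearly downhill step. It expected the two cis ring substituents to reduce that gain below the value for a terminal alkene.

So how high is the climb? For the numbers that come next, unless something else is named, an energy here is an electronic energy at ωB97M-V/def2-TZVP on geometries from B3LYP-D3(BJ)/def2-SVP in the gas phase and a barrier is counted from the separated molecules. The step faces a barrier that comes to 12.7 kcal/mol above the separated molecules, in electronic energy at ωB97M-V/def2-TZVP//B3LYP-D3(BJ)/def2-SVP in the gas phase. The blind forecast of 18.0 kcal/mol for the barrier in electronic energy above the separated molecules at ωB97M-V/def2-TZVP//B3LYP-D3(BJ)/def2-SVP in the gas phase proved 5.3 kcal/mol too high.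

How much does this number move with the method? Keeping the structures of the saddle point and of the minima on both sides as B3LYP-D3(BJ)/def2-SVP gave them, the barrier in electronic energy above the separated molecules in the gas phase is 4.2 kcal/mol at B3LYP-D3(BJ)/def2-SVP, 4.2 kcal/mol at B3LYP-D3(BJ)/6-31G(d), 3.6 kcal/mol at PBE0-D3(BJ)/def2-SVP, 12.1 kcal/mol at ωB97X-D/6-311+G(d,p) and 12.7 kcal/mol at ωB97M-V/def2-TZVP. Take the levels in turn. At the head of the list, set against B3LYP-D3(BJ)/def2-SVP, B3LYP-D3(BJ)/6-31G(d)//B3LYP-D3(BJ)/def2-SVP moves the barrier, counted from the separated molecules, by 0.0 kcal/mol: the two values count as about the same; both barriers are in electronic energy in the gas phase. Next, set against B3LYP-D3(BJ)/def2-SVP, PBE0-D3(BJ)/def2-SVP//B3LYP-D3(BJ)/def2-SVP moves the barrier, counted from the separated molecules, by 0.6 kcal/mol: the two values count as about the same; both barriers are in electronic energy in the gas phase. Then set against B3LYP-D3(BJ)/def2-SVP, ωB97X-D/6-311+G(d,p)//B3LYP-D3(BJ)/def2-SVP raises the barrier, counted from the separated molecules, by 7.9 kcal/mol; both barriers are in electronic energy in the gas phase.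

What happens once a continuum surrounds the molecules? The barrier, counted from the separated molecules, rises by 5.2 kcal/mol on the way from the gas phase into a conductor-like polarizable continuum model of acetonitrile, at B3LYP-D3(BJ)/def2-SVP, in electronic energy, and the barrier, counted from the separated molecules, rises by 5.1 kcal/mol on the way from the gas phase into the SMD (solvation model based on density) continuum model of acetonitrile, at B3LYP-D3(BJ)/def2-SVP, in electronic energy. In the other medium, the barrier, counted from the separated molecules, rises by 2.9 kcal/mol on the way from the gas phase into a conductor-like polarizable continuum model of toluene, at B3LYP-D3(BJ)/def2-SVP, in electronic energy, and the barrier, counted from the separated molecules, rises by 3.5 kcal/mol on the way from the gas phase into the SMD (solvation model based on density) continuum model of toluene, at B3LYP-D3(BJ)/def2-SVP, in electronic energy.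

Where does the step lead? The path shows a reaction energy of -27.0 kcal/mol between the minima at the two ends of the path, in electronic energy at ωB97M-V/def2-TZVP//B3LYP-D3(BJ)/def2-SVP in the gas phase. The same path shows a reaction energy of -21.7 kcal/mol between the minima at the two ends of the path, in electronic energy at B3LYP-D3(BJ)/def2-SVP in the gas phase. The calculation also gives a reaction energy of -38.7 kcal/mol between the separate, relaxed molecules of the two sides, in electronic energy at ωB97M-V/def2-TZVP//B3LYP-D3(BJ)/def2-SVP in the gas phase. The blind forecast of -26.0 kcal/mol for the reaction energy in electronic energy between the separate, relaxed molecules of the two sides at ωB97M-V/def2-TZVP//B3LYP-D3(BJ)/def2-SVP in the gas phase proved 12.7 kcal/mol too high.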